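In `COC(=O)[c:3]1[cH:5][cH:6]oc(=O)[cH:2]1.C[C:4]#[C:1]C>>COC(=O)[C:3]1=[CH:5][C@@H:6]2OC(=O)[C@H:2]1[C:4](C)=[C:1]2C`, two bonds have to be made, C2-C4 and C6-C1, while what has to be broken is pi bonding alone. As drawn, from left to right, this step is a Diels-Alder reaction of a 2-pyrone with an alkyne. The pyrone is a six-membered ring of C2, C3, C5, C6, a ring oxygen and a carbonyl carbon. C2 carries a hydrogen and is bonded to that carbonyl carbon, and C6 carries a hydrogen and is bonded to the ring oxygen. C3 carries the methyl ester group, and C5 carries a hydrogen. The alkyne is a chain of four carbons whose triple bond joins C4 and C1, with one methyl group on each of these two atoms. The new bond C2-C4 links the ring carbon next to the carbonyl carbon to one alkyne carbon, and the new bond C6-C1 links the ring carbon next to the ring oxygen to the other. C2-C3 and C5-C6 are the double bonds of the diene, and each drops to a single bond. C3-C5 rises to a double bond, with the ester group at C3 and a hydrogen at C5. C4-C1 drops to a double bond that bears the two methyl groups. In the bicyclic product, C2 and C6 are the bridgeheads, each with four single bonds and each drawn as a defined stereocentre. Three bridges of two atoms link them: C3 and C5, C4 and C1, and the carbonyl carbon with the ring oxygen. Any two of these bridges close a six-membered ring with C2 and C6. A barrier is counted from the separated molecules; the geometries are those optimised in the gas phase, and a solvent model enters by single-point energies on them; the barriers told here are electronic energies, all at B3LYP-D3(BJ)/def2-SVP. This step has a barrier of 18.7 kcal/mol in the gas phase and one of 18.9 kcal/mol in a conductor-like polarizable continuum model of toluene, a shift of +0.2 kcal/mol with the change of medium. Among the steps counted for the class, 389 in all, the median of the shifts is +0.7 kcal/mol, and +0.3 kcal/mol to +1.2 kcal/mol is the span of eight in ten; this step, itself counted, lies below that span. When a further step of the class is taken up, the barrier in the gas phase plus 0.7 kcal/mol serves as the estimate of the one in the conductor-like model of toluene; the margin on that is 0.5 kcal/mol (so far does the span reach from its median); what the margin covers is the shift's spread among the counted steps, not a model's error; the margin of this class is larger than half of its median shift (0.5 kcal/mol against 0.7 kcal/mol): in eight of ten counted steps the barrier shifts the same way, by +0.3 kcal/mol at one end and +1.2 kcal/mol at the other. With this step's own numbers the rule reads 18.7 kcal/mol plus 0.7 kcal/mol, or 19.4 kcal/mol; computed in the conductor-like model of toluene, the barrier is 18.9 kcal/mol, and that leaves 0.5 kcal/mol, inside the margin; had nothing been added, only 0.2 kcal/mol would lie between the two: this step is served better without the rule; a step past the span's end nearer the median may still be inside the margin, which goes by the longer side.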